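`C[CH:3](O)[CH:5](N)[NH:8][CH3:1]`

Five atoms make up the ring in which the bonds change at the saddle point: C1, H1, C3, C5 and N8. Going round it, H1 sits on C1, the methyl carbon of the methylamino group; C1 is bonded to N8, N8 to C5, and C5 to C3, the carbon that carries the hydroxyl group and a methyl group. The ring is completed where H1 reaches across to C3.

The starting material is `CNC(N)C(C)O`, with labels `C[CH:3](O)[CH:5](N)[NH:8][CH3:1]`. Reading the drawn structures, three things have to happen. C1-H1 breaks, C3-H1 forms, and C5-C3 breaks. The molecule then comes apart into two products. One is plain ethanol, `C[CH2:3]O`, in which C3 has taken up H1 in place of its old bond to C5. The other is `[CH2:1]=[NH+:8][CH-:5]N`, drawn with a positive formal charge on N8, a negative one on C5, and a double bond between N8 and C1. The amino group stays on C5 throughout.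

The geometries, meaning the saddle point and the minima on both sides of it, were optimised at B3LYP-D3(BJ)/def2-SVP in the gas phase. Every other level is a single point on those same structures. How high is the climb for this fragmentation, and by how much does the figure move when the level is changed?

A convention comes ahead of the energies: what follows is electronic energy at B3LYP-D3(BJ)/def2-SVP in the gas phase wherever nothing else is named, with each barrier counted from the minimum at the reactant end of the path. For the barrier the calculation gives the following spread: with the saddle point and the minima on both sides kept as optimised at B3LYP-D3(BJ)/def2-SVP, the barrier in electronic energy above the minimum at the reactant end of the path in the gas phase comes to 68.6 kcal/mol at B3LYP-D3(BJ)/def2-SVP, 67.3 kcal/mol at B3LYP/def2-SVP, 77.4 kcal/mol at M06-2X/def2-TZVP and 77.4 kcal/mol at ωB97M-V/def2-TZVP.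

The reaction energies come next, in the same order of levels. At the geometry's own level the calculation gives a 37.2 kcal/mol reaction energy in electronic energy between the minima at the two ends of the path at B3LYP-D3(BJ)/def2-SVP in the gas phase. Leaving out the dispersion term, it gives a 34.5 kcal/mol reaction energy in electronic energy between the minima at the two ends of the path at B3LYP/def2-SVP//B3LYP-D3(BJ)/def2-SVP in the gas phase. Then comes a 43.9 kcal/mol reaction energy in electronic energy between the minima at the two ends of the path at M06-2X/def2-TZVP//B3LYP-D3(BJ)/def2-SVP in the gas phase. The fourth level gives a 45.2 kcal/mol reaction energy in electronic energy between the minima at the two ends of the path at ωB97M-V/def2-TZVP//B3LYP-D3(BJ)/def2-SVP in the gas phase.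

Now the shifts in the barrier, each against the level of the geometry. According to the calculation, set against B3LYP-D3(BJ)/def2-SVP, B3LYP/def2-SVP//B3LYP-D3(BJ)/def2-SVP lowers the barrier, counted from the minimum at the reactant end of the path, by 1.3 kcal/mol, both in electronic energy in the gas phase. For the next level, set against B3LYP-D3(BJ)/def2-SVP, M06-2X/def2-TZVP//B3LYP-D3(BJ)/def2-SVP raises the barrier, counted from the minimum at the reactant end of the path, by 8.8 kcal/mol, both in electronic energy in the gas phase. And for the remaining one, set against B3LYP-D3(BJ)/def2-SVP, ωB97M-V/def2-TZVP//B3LYP-D3(BJ)/def2-SVP raises the barrier, counted from the minimum at the reactant end of the path, by 8.9 kcal/mol, both in electronic energy in the gas phase.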